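Two bridged bicyclic reactants stand side by side, and they differ in one group. The 3-furyl member is `N#CC1=C(c2ccoc2)[C@H]2C=C[C@@H]1O2`; the 2-fluorophenyl member is `N#CC1=C(c2ccccc2F)[C@@H]2C=C[C@H]1O2`. The labelled reaction of the 3-furyl member is `N#C[C:4]1=[C:3](c2ccoc2)[C@@H:8]2O[C@H:6]1[CH:9]=[CH:1]2>>N#C[c:4]1[c:3](-c2ccoc2)[cH:8]o[cH:6]1.[CH:1]#[CH:9]`. Both reactants carry a cyano group on C4 and the varied group on C3, with a double bond between C3 and C4. Oxygen bridges C6 and C8, and a second double bond joins C9 and C1. Two bonds break: C8-C1 and C6-C9. Acetylene leaves, and the five-membered ring with the oxygen stays behind as a furan. The varied group sits on C3, an atom bonded to C8, and C8 is one end of a breaking bond.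

What should the change of group do to the barrier? The forecaster reasoned that the forming furan would drive the reaction and that conjugation with the group on C3 would matter in a late transition state. A small flat 3-furyl group should lie close to the plane of the forming furan and should donate into it. The ortho fluorine of the 2-fluorophenyl group was thought to twist that ring out of the plane, and its inductive pull would make the ring a poorer donor. The forecaster concluded that the 3-furyl member would have the lower barrier, and it guessed a size for the gap.

Energies are given in electronic energy at ωB97M-V/def2-TZVP//B3LYP-D3(BJ)/def2-SVP in the gas phase, unless something else is named, and a barrier is counted from the reactant at its lowest located minimum. For the order of the two barriers, the blind forecast that the 3-furyl member would have the lower barrier does not hold: the barrier in electronic energy above the reactant at its lowest located minimum at ωB97M-V/def2-TZVP//B3LYP-D3(BJ)/def2-SVP in the gas phase for the 3-furyl member, 44.2 kcal/mol, is higher than that for the 2-fluorophenyl member, 43.1 kcal/mol. The blind forecast of 1.2 kcal/mol for the gap by which the 3-furyl member would lie below the other, both barriers taken in electronic energy above the reactant at its lowest located minimum at ωB97M-V/def2-TZVP//B3LYP-D3(BJ)/def2-SVP in the gas phase, came out 2.3 kcal/mol too large. Set side by side in the calculation, the barrier in electronic energy above the reactant at its lowest located minimum at ωB97M-V/def2-TZVP//B3LYP-D3(BJ)/def2-SVP in the gas phase of the 3-furyl member lies 1.1 kcal/mol above that of the 2-fluorophenyl member.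

What do the two transition states look like? The bond orders are of Wiberg's kind, in the IAO basis, at B3LYP-D3(BJ)/def2-SVP. The breaking bond at the carbon next to C3 is C8-C1, and the other breaking bond is C6-C9.

How far has each bond come in the 3-furyl member? At the transition state of the 3-furyl member, C8-C1 and C6-C9 are about equally far along.

And in the 2-fluorophenyl member? At the transition state of the 2-fluorophenyl member, C8-C1 and C6-C9 are about equally far along.

How do the two members compare in the progress of these bonds? The two members are about the same in the mean share of their change in bond order that the two breaking bonds have made, the share of its change in bond order that C8-C1 has made, the share of its change in bond order that C6-C9 has made and the synchronicity, all at the transition state.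

Where along the path does the saddle point stand? The transition state is late in both members.

Where does the step end? It ends with the substituted furan and acetylene apart, and the reaction energy in electronic energy between the separate, relaxed molecules of the two sides at ωB97M-V/def2-TZVP//B3LYP-D3(BJ)/def2-SVP in the gas phase for the 2-fluorophenyl member, 19.6 kcal/mol, and that for the 3-furyl member, 20.3 kcal/mol, are about the same.

The last question is how the two barriers look at the level used for the geometries. The barrier in electronic energy above the reactant at its lowest located minimum at B3LYP-D3(BJ)/def2-SVP in the gas phase for the 2-fluorophenyl member, 39.1 kcal/mol, is lower than that for the 3-furyl member, 40.3 kcal/mol.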